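In `C/[N:9]=[C:7](\C)[NH:2][C:8](=O)O>>[H]/[N:2]=[C:7](\C)[N:9](C)[C:8](=O)O`, C8-N9 forms and N2-C8 breaks. What changes in this step is this: a carbon-nitrogen bond forms, a carbon-nitrogen bond breaks, a carbon-nitrogen single bond becomes a double bond and a carbon-nitrogen double bond becomes a single bond; the class of this step holds steps that start from one molecule, taken from two public data sets and computed anew, that share one pattern of such changes with it. Of a structure only the changing bonds, and which of them have an atom in common, decide on membership; 9 non-hydrogen atoms is the largest member's size.

The reactant is a single open-chain molecule, an amidine with a carboxyl group on one of its two nitrogens. The amidine carbon, C7, bears a methyl group and is joined to both N2 and N9. N9 is double-bonded to C7 and carries a second methyl group. N2 is single-bonded to C7, carries one hydrogen and is also bonded to C8. C8 is the carboxyl carbon, with one doubly bonded oxygen and one hydroxyl group. In this drawing, C8 and N9 are linked through N2 and C7. The step carries the carboxyl group from one nitrogen of the amidine to the other. At the saddle point, the reacting atoms N2, C7, N9 and C8 form a ring of four atoms. The product is an isomer of the reactant, in which N2-C7 rises to a double bond and C7-N9 drops to a single bond. N9 now bears C7, C8 and its methyl group, while N2 bears C7 and its hydrogen.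

Electronic energies in the gas phase, barriers from the minimum at the reactant end of the path; both levels on geometries from B3LYP-D3(BJ)/def2-SVP. 35.3 kcal/mol at B3LYP-D3(BJ)/def2-SVP, 33.8 kcal/mol at ωB97M-V/def2-TZVP: this step's barrier moves by -1.5 kcal/mol between the two. The class's own record, 83 steps computed alike: a median move of -0.6 kcal/mol, eight of ten from -2.2 kcal/mol to +4.5 kcal/mol: this step lies inside that span. A median move of -0.6 kcal/mol is less than the scatter around it: the allowance counts for more than the median; what carries over to a next step computed alike is the barrier at B3LYP-D3(BJ)/def2-SVP plus the class's median, with an allowance of 5.1 kcal/mol, as an estimate of the barrier at ωB97M-V/def2-TZVP: of the steps counted, eight of ten or more bear that out. Taken as it is, this step's barrier at B3LYP-D3(BJ)/def2-SVP misses the one at ωB97M-V/def2-TZVP by 1.5 kcal/mol; with the median added the sum reads 34.7 kcal/mol and misses by 0.9 kcal/mol: within the allowance. This step is one of the 83 steps counted.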